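A: Start at the reactant end, with every bond still as drawn. The molecule is `[H]/N=C/[C:2](=C)[N+:4]#[C-:8]`. C2 is the carbon that carries the methylene group on one side and the imine carbon on the other. Its third substituent is the isocyano group, attached through N4, and C8 is the terminal carbon bound only to N4.

B: And the product?

A: It is `[H]/N=C/[C:2](=C)[C:8]#[N:4]`. The same two atoms stay joined by their triple bond, but now C8 is the one attached to C2 and N4 is terminal. An isocyano group has become a cyano group.

B: So the list of changes is short. Name them.

A: C2-C8 forms. C2-N4 breaks. The bond between N4 and C8 is drawn triple on both sides, and the imine and methylene parts are drawn the same on both sides.

B: Then my questions. How is the path shaped? Where on it does the transition state lie? How high is the barrier? And what do the two bonds at C2 look like on the way?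

A: Conventions come next, as we need energies and bond orders. The level is B3LYP-D3(BJ)/def2-SVP in the gas phase and the energies are given in electronic energy, unless something else is named; a barrier is counted from the minimum at the reactant end of the path. Also, by bond order is meant the Wiberg bond order in the IAO basis, by charge the IAO charge.

B: Good. The shape of the path, then.

A: In the calculation, the path runs in one stage.

B: Take me to a point on the climb. I want to see how close C8 stands to C2 there, and what N4 still holds.

A: Looking at the two contacts of C2, at 24% of the stretch of the path in which the bonds change the electronic energy at B3LYP-D3(BJ)/def2-SVP in the gas phase is 29.4 kcal/mol above the minimum at the reactant end of the path, with C2-C8 at 2.05 Å (bond order 0.17), C2-N4 at 1.49 Å (0.87).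

B: Next I want the top. Where is it?

A: The search along the path shows that the transition state lies at 61% of the stretch of the path in which the bonds change.

B: And by the progress of the bonds, how is its position classed?

A: There judged by how far the bond changes have come, the transition state is central.

B: Then show me C2 at that place, with both of its partners in the migrating group.

A: With C2 in contact with both atoms, at 61% of the stretch of the path in which the bonds change the electronic energy at B3LYP-D3(BJ)/def2-SVP in the gas phase is 41.8 kcal/mol above the minimum at the reactant end of the path, with C2-C8 at 1.65 Å (bond order 0.66), C2-N4 at 1.77 Å (0.46).

B: You have two bonds changing at one carbon. Where does each reach the midpoint of its own change?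

A: For the new bond, C2-C8 reaches half of its change at 54% of the stretch of the path in which the bonds change. For the old one, C2-N4 reaches half of its change at 56% of that stretch.

B: I will let those two statements stand as they are. Now the barrier itself, stated as a barrier.

A: The optimised saddle point corresponds to a 41.8 kcal/mol barrier in electronic energy above the minimum at the reactant end of the path at B3LYP-D3(BJ)/def2-SVP in the gas phase.

B: Is there a second energy on the same geometries?

A: Yes, single points on those structures yield a 36.5 kcal/mol barrier in electronic energy above the minimum at the reactant end of the path at ωB97M-V/def2-TZVP//B3LYP-D3(BJ)/def2-SVP in the gas phase.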